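`C[Si](C)(C)/C=C(Cl)/[CH:1]=[CH:7]\[CH:5]=[CH:8]/[CH3:9]`

Start with what sits where. C1 carries the alkene carbon that bears chlorine. The far end of that alkene bears the trimethylsilyl group. C1 is doubly bonded to C7. C9 is a methyl end on C8, and H9 is one of its hydrogens. Here is the step: `C[Si](C)(C)/C=C(Cl)/[CH:1]=[CH:7]\[CH:5]=[CH:8]/[CH3:9]>>C[Si](C)(C)/C=C(\Cl)[CH2:1]/[CH:7]=[CH:5]\[CH:8]=[CH2:9]`. H9 moves from C9 to C1. H9-C1 forms and H9-C9 breaks. C9-C8 rises to a double bond, and so does C5-C7. C8-C5 drops to a single bond, and so does C7-C1. The step drawn here, read from left to right, is a [1,5]-sigmatropic hydrogen shift.

What would one expect from this? The forecaster reasoned that the hydrogen would have to pass through a tight and partly bent geometry. It expected the chlorinated silyl vinyl group on C1 to extend conjugation into the transition structure. It thought this would lower the barrier slightly. The forecaster reasoned that breaking up the conjugated triene would cost energy. It thought that trading a methyl-substituted alkene for a terminal one would cost energy too. It expected a tetrahedral C1 to pay some of that back. It concluded that the step would end mildly uphill.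

Now I need a number. The level is ωB97M-V/def2-TZVP//B3LYP-D3(BJ)/def2-SVP in the gas phase and the energies are given in electronic energy, unless something else is named; a barrier is counted from the reactant at its lowest located minimum. I start from the bare electronic energy. The calculation gives a barrier in electronic energy above the reactant at its lowest located minimum at ωB97M-V/def2-TZVP//B3LYP-D3(BJ)/def2-SVP in the gas phase that comes to 39.1 kcal/mol. On the height of the climb, the blind forecast of 32.0 kcal/mol for the barrier in electronic energy above the reactant at its lowest located minimum at ωB97M-V/def2-TZVP//B3LYP-D3(BJ)/def2-SVP in the gas phase lies 7.1 kcal/mol under the calculated value.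

I commit to that and add the next term. Zero-point energy brings a barrier in electronic energy with zero-point energy above the reactant at its lowest located minimum at ωB97M-V/def2-TZVP//B3LYP-D3(BJ)/def2-SVP in the gas phase that comes to 36.2 kcal/mol. Enthalpy is next, with a barrier in enthalpy above the reactant at its lowest located minimum at ωB97M-V/def2-TZVP//B3LYP-D3(BJ)/def2-SVP in the gas phase that comes to 35.4 kcal/mol. Harmonic free energy yields a barrier in free energy (harmonic, 1 atm) above the reactant at its lowest located minimum at ωB97M-V/def2-TZVP//B3LYP-D3(BJ)/def2-SVP in the gas phase that comes to 37.6 kcal/mol. I change the treatment of the low modes and get a barrier in free energy (low modes after Grimme, 1 atm) above the reactant at its lowest located minimum at ωB97M-V/def2-TZVP//B3LYP-D3(BJ)/def2-SVP in the gas phase that comes to 37.3 kcal/mol. The standard state of a free energy for a dissolved species is the fixed concentration to which that energy is referred. On that footing I have a barrier in free energy (harmonic, 1 M) above the reactant at its lowest located minimum at ωB97M-V/def2-TZVP//B3LYP-D3(BJ)/def2-SVP in the gas phase that comes to 37.6 kcal/mol. With the low modes changed as well, I have a barrier in free energy (low modes after Grimme, 1 M) above the reactant at its lowest located minimum at ωB97M-V/def2-TZVP//B3LYP-D3(BJ)/def2-SVP in the gas phase that comes to 37.3 kcal/mol.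

Now the zero of the count. So far I counted from the reactant at its lowest located minimum. The minimum at the reactant end of the path is a starting point of its own. Counted from there, I get a barrier in electronic energy above the minimum at the reactant end of the path at ωB97M-V/def2-TZVP//B3LYP-D3(BJ)/def2-SVP in the gas phase that comes to 37.5 kcal/mol.

Where does the step lead? The step ends with a reaction energy in electronic energy between the separate, relaxed molecules of the two sides at ωB97M-V/def2-TZVP//B3LYP-D3(BJ)/def2-SVP in the gas phase that comes to 2.0 kcal/mol. The path shows a reaction energy in electronic energy between the minima at the two ends of the path at ωB97M-V/def2-TZVP//B3LYP-D3(BJ)/def2-SVP in the gas phase that comes to 1.5 kcal/mol. I also have a reaction energy in electronic energy between the minima at the two ends of the path at B3LYP-D3(BJ)/def2-SVP in the gas phase that comes to 3.7 kcal/mol. The blind forecast of 3.0 kcal/mol for the reaction energy in electronic energy between the separate, relaxed molecules of the two sides at ωB97M-V/def2-TZVP//B3LYP-D3(BJ)/def2-SVP in the gas phase lies 1.0 kcal/mol over the calculated value and counts as a hit.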